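What could the forecaster see, and what could it not? It had the structures and the list of bonds that change, and it had no number from any calculation. The reaction as drawn is `C[S:6]C1CC1.CC(C)[C:4](=[O:8])[O:2][OH:1]>>C[S@@:6](C1CC1)=[O:1].CC(C)[C:4]([OH:8])=[O:2]`. As drawn, from left to right, this step is an oxidation of a sulfide or thiophene at sulfur by a peracid. Partner A is `C[S:6]C1CC1`, which bears S6, and partner B is `CC(C)[C:4](=[O:8])[O:2][OH:1]`, which bears O1, O2, C4, H1 and O8.

What does the drawing itself tell a careful reader? The sulfur of partner A carries a methyl group and a cyclopropyl group. In partner B, C4 carries an isopropyl group, O8 is doubly bonded to C4, and a chain runs from C4 through O2 to O1, which bears H1. Four bonds are in play: S6-O1 and H1-O8 form, while O1-H1 and O1-O2 break. O1 passes from partner B to the sulfur, and H1 passes from O1 to O8. That much is certain from the drawing, and everything beyond it has to be reasoned or computed.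

The forecaster reasoned that the sulfur lone pair would attack O1 while O1-O2 broke. It thought the cyclopropyl ring would act as a mild donor and leave the sulfur a good nucleophile. It reasoned that the isopropyl group on C4 would make partner B a somewhat weaker electrophile. The forecaster thought the transfer would be facile and would release a great deal of energy. It expected a barrier above the complex of the two partners in keeping with that. It reasoned that such a release of energy should give a transition state close to the reactants, and it judged that transition state early. It expected S6-O1 to be still long at that point and O1-O2 to be stretched only in part.

What has to be known before any of this can be tested? The energy scale comes first. What follows is electronic energy with zero-point energy at ωB97M-V/def2-TZVP on geometries from B3LYP-D3(BJ)/def2-SVP in the gas phase wherever nothing else is named, with each barrier counted from the complex of the two partners. How far apart do the two ends of the path lie? The calculation gives a reaction energy of -51.6 kcal/mol in electronic energy with zero-point energy between the minima at the two ends of the path at ωB97M-V/def2-TZVP//B3LYP-D3(BJ)/def2-SVP in the gas phase. How many stages stand between those ends? The path has a single stage. How high is the pass, and how much does the answer hang on the method? The barrier in electronic energy with zero-point energy above the complex of the two partners in the gas phase, always with the saddle point and the minima on both sides as optimised at B3LYP-D3(BJ)/def2-SVP, comes to 11.0 kcal/mol at B3LYP-D3(BJ)/def2-SVP, 10.4 kcal/mol at B3LYP/6-31G(d), 22.0 kcal/mol at M06-2X/def2-TZVP, 20.0 kcal/mol at ωB97X-D/def2-SVP and 19.2 kcal/mol at ωB97M-V/def2-TZVP. The blind forecast of 13.0 kcal/mol for the barrier in electronic energy with zero-point energy above the complex of the two partners at ωB97M-V/def2-TZVP//B3LYP-D3(BJ)/def2-SVP in the gas phase lies 6.2 kcal/mol under the calculated value.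

Which partner pays for reaching the shape of the transition state? The electronic distortion energy of partner A at B3LYP-D3(BJ)/def2-SVP in the gas phase, 0.7 kcal/mol, is smaller than that of partner B, 23.2 kcal/mol. Against that stands an electronic interaction energy of -22.5 kcal/mol between the two distorted partners at the transition state at B3LYP-D3(BJ)/def2-SVP in the gas phase.

Now the geometry, taking the new link to sulfur. The calculation has an S6-O1 distance of 1.53 Å at the product end of the path and an S6-O1 distance of 2.19 Å at the transition state. The forecast of 2.00 Å for S6-O1 is 0.19 Å shorter than the calculated value. What of the peroxide link? The path takes it through an O1-O2 distance of 1.43 Å at the reactant end of the path and an O1-O2 distance of 1.81 Å at the transition state. The forecast of 1.85 Å for O1-O2 is 0.04 Å longer than the calculated value and counts as a hit. And where is H1 at this point? O1-H1 at the transition state, 1.00 Å, is shorter than H1-O8, 1.70 Å, and along the path H1-O8 and O1-H1 change together.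

Lengths leave one question open, and answering it needs a second measure. The bond orders are of Wiberg's kind, in the IAO basis and the charges are IAO charges, at B3LYP-D3(BJ)/def2-SVP. Which links still hold at the saddle point? The bond order of O1-O2 at the transition state, 0.53, is smaller than that of O1-H1, 0.74, and the bond order of H1-O8 at the transition state, 0.12, is smaller than that of S6-O1, 0.42.

What do the frontier orbitals offer each other? Partner A brings the HOMO of partner A at -5.9 eV at B3LYP-D3(BJ)/def2-SVP, and partner B brings the LUMO of partner B at -0.3 eV at B3LYP-D3(BJ)/def2-SVP. Which pairing is the closer one? The gap from the HOMO of partner B to the LUMO of partner A at B3LYP-D3(BJ)/def2-SVP, 9.0 eV, is larger than the gap from the HOMO of partner A to the LUMO of partner B at B3LYP-D3(BJ)/def2-SVP, 5.6 eV. Has charge really moved between the molecules by the top of the pass? Partner A has given up 0.41 e of charge at the transition state, and partner B has taken up 0.41 e of charge at the transition state. On the sulfur alone, the calculation places 0.13 e on S6 at the reactant end of the path and 0.41 e on S6 at the transition state.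

One question remains: where on the path does the top of the pass stand? Each bond has to be asked in turn. S6-O1 has made 35% of its change in bond order, and O1-O2 has made 45% of its change in bond order. For the two bonds to hydrogen, H1-O8 has made 13% of its change in bond order, and O1-H1 has made 3% of its change in bond order. On average the four forming and breaking bonds stand at 24% of their change in bond order. The blind forecast that the transition state would be early holds: the transition state is early.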